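The ring of five reacting atoms at the transition state is the place to look first, and the reaction as drawn is `Br[C:7]#[N+:6][O-:5].CC(=O)OC[CH:3]=[C:4](C)C>>CC(=O)OC[C@@H:3]1[C:7](Br)=[N:6][O:5][C:4]1(C)C`. Three of those atoms come from `[O-:5][N+:6]#[C:7]Br`: C7, which carries the bromine, then N6 and O5. C7 is triply bonded to N6, N6 carries the formal plus charge and O5 carries the formal minus charge. This partner is a nitrile oxide with bromine on its carbon. The other two atoms come from `CC(=O)OC[CH:3]=[C:4](C)C`: C3 and C4, the two ends of its carbon-carbon double bond. C3 carries one hydrogen and the methylene group that leads to the acetate ester, while C4 carries two methyl groups and no hydrogen.

The alkene has two different ends and so does the nitrile oxide, so which end goes to which? The drawn product settles that. The new bond C7-C3 joins the carbon of the nitrile oxide to the alkene carbon that bears the hydrogen. The new bond O5-C4 joins the oxygen to the alkene carbon that bears the two methyl groups. In the same step, C7-N6 drops to a double bond and C3-C4 drops to a single bond. O5-N6 is drawn as a single bond on both sides of the arrow.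

The product `CC(=O)OC[C@@H:3]1[C:7](Br)=[N:6][O:5][C:4]1(C)C` is drawn with no formal charges. It holds a five-membered ring in the order C3, C7, N6, O5, C4. The bromine is still on C7, which now carries the carbon-nitrogen double bond, and the two methyl groups are still on C4, right next to the ring oxygen. C3 is the one stereocentre as drawn, and the methylene arm with the acetate hangs from it. No bond of the acetate ester changes, and every atom of both partners ends up in the product.

Energies are electronic, at B3LYP-D3(BJ)/def2-SVP; the barrier is counted from the complex of the two partners; each number in a solvent rests on single points at the gas-phase geometries and is set against the gas phase; 0.5 kcal/mol or less counts as about the same. The calculation gives a barrier of 13.0 kcal/mol in the gas phase. Acetonitrile leaves the barrier unchanged to the tenth of a kcal/mol in the conductor-like model and lowers it by 0.6 kcal/mol in SMD: the first counts as about the same as in the gas phase. Toluene leaves the barrier unchanged to the tenth of a kcal/mol in the conductor-like model and lowers it by 0.1 kcal/mol in SMD: both count as about the same as in the gas phase. Between the two solvents in the conductor-like model the barrier differs by 0.0 kcal/mol, which counts as about the same. By charge is meant the IAO charge. The labelled atoms are C3 and C4 of the alkene and C7, N6 and O5 of the nitrile oxide, and at them C7-C3 and O5-C4 form, C7-N6 drops to a double bond and C3-C4 drops to a single bond. The labelled atoms bear 0.20 e less charge, whatever its sign, at the transition state than at the reactant end of the path. In every 100 steps computed alike whose labelled atoms bear over 0.10 e less charge, signs aside, at the transition state, acetonitrile in the conductor-like model lowers the barrier in 30, raises it in 35 and leaves it about the same in 35: this step belongs to the 35 with about the same barrier; in SMD acetonitrile lowers this step's barrier.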